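The structure is `[OH:1][C@H:6]1[CH2:5][CH2:7][CH2:8][CH2:3][C@@H:4]1[N:2](S(=O)(=O)c1ccc(OC)cc1)Cc1ccccc1`. Starting at the methoxy end, the methoxy group sits on a benzene ring, and a sulfonyl group stands para to it on that ring. The sulfonyl group leads to N2, which also carries a benzyl group and joins C4 of a carbocycle. C4 has C3 and C6 as ring neighbours, and C6 carries the hydroxyl oxygen O1. The moving part is that carbocycle, C4-C3-C8-C7-C5-C6, completed by the bond from C6 back to C4. What happens here is a cyclohexane ring leaving its chair. The chair is the one in which N2 on C4 is equatorial and O1 on C6 is equatorial. The two minima are a chair and a twist-boat. Energies and structures rest on the neural network potential OrbMol v2.

The forecaster took unsubstituted cyclohexane as a baseline and judged that this ring began in its best arrangement, with both neighbouring groups equatorial and trans. The substituents, it reasoned, ought to change the parent's climb only a little, as leaving the chair eclipsed bonds along whichever stretch of the ring flattened. The forecaster mistakenly thought that flattening across C4-C6 would have pushed the nitrogen group and the hydroxyl towards eclipsing each other (these trans groups would move apart, each towards eclipsing a hydrogen), but it saw that the ring could flatten on the far side, around C8 and C7, and keep the crowded bond puckered at a small penalty. It also supposed that the hydroxyl donated a hydrogen bond to a sulfonyl oxygen or to N2, a contact tied to the dihedral angle across C4-C6. A twist-boat, it judged, could hold both groups pseudo-equatorial at about the same angle, leaving that contact mostly intact though perhaps a little weaker. The benzyl and aryl groups were free to rotate, it thought, and could ease clashes and add a little stabilising contact. Its forecast was therefore a barrier a little above the parent's and a twist-boat a little above the parent's energy.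

Values are gas-phase electronic energy, counted from the first minimum, save where noted. From the first minimum the ring makes a climb of 11.1 kcal/mol in electronic energy to the saddle point, and the same passage costs a barrier of 10.9 kcal/mol in free energy at 298 K, low modes treated after Grimme. The path was traced from a single starting conformer. For the barrier in electronic energy the forecast was 11.3 kcal/mol, 0.2 kcal/mol too high. At the saddle point the ring's puckering amplitude comes to 0.60 Å; it is 0.59 Å in the chair and 0.77 Å in the twist-boat. The potential approximates ωB97M-V in def2-TZVPD. Beyond the saddle point, the final form sits behind a return barrier of 4.5 kcal/mol in electronic energy. Counted from the start, the final form is 6.6 kcal/mol higher in electronic energy. In free energy at 298 K the end lies at 6.6 kcal/mol against the start. For end minus start in electronic energy the guess was 6.3 kcal/mol, 0.3 kcal/mol too low. The step stops before the opposite chair, which was not calculated.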